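`CCC[C:5]1=[C:4](C(F)(F)F)[C@H:2]2CC[C@@H:8]1[C:7]2=[O:9]>>CCC[C:5]1=[CH:8]CC[CH:2]=[C:4]1C(F)(F)F.[C-:7]#[O+:9]`

`COC(=O)O[C:5]1=[C:4](C(F)(F)F)[C@H:2]2CC[C@@H:8]1[C:7]2=[O:9]>>COC(=O)O[C:5]1=[CH:8]CC[CH:2]=[C:4]1C(F)(F)F.[C-:7]#[O+:9]`

The two reactions shown share their class: either one, taken from left to right as drawn, is a cheletropic loss of carbon monoxide from a cyclic ketone to a diene.

Both reactions share one bridged skeleton with a trifluoromethyl group on C4, and both divide it in the same way. On the left-hand side of each stands a single bicyclic ketone: a six-membered carbocycle spanned by a one-carbon carbonyl bridge. On the right-hand side of each stand two molecules, a six-membered cyclic diene and carbon monoxide. In the ketone, the bridge carbon C7 is bonded to the ring carbons C2 and C8 and carries O9, and C4 and C5 are joined by a double bond. C2-C7 and C8-C7 break, and C7 and O9 make up the carbon monoxide, in which C7-O9 rises to a triple bond. In the diene, C2-C4 rises to a double bond, C5-C8 rises to a double bond, and C4-C5 drops to a single bond.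

The one group that is changed sits on C5: in the propyl member it is a propyl group, bonded through carbon, and in the methoxycarbonyloxy member a methoxycarbonyloxy group, bonded through oxygen. On the left-hand side C5 is doubly bonded to C4 and singly bonded to C8; on the right-hand side it is singly bonded to C4 and doubly bonded to C8. The group thus stands on an atom whose bonds change, next to C8, which loses its bond to C7, and two bonds from C7 itself.

A difference of 1.0 kcal/mol or less is too close to call; above that, the lower reaction energy is the more negative or less positive one; the same structures, those optimised in the gas phase, are used in both media; for both members the reaction energy is taken between the separate, relaxed molecules of the two sides, right-hand side less left-hand side; the level B3LYP-D3(BJ)/def2-SVP and electronic energy are common to the four reaction energies.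

In the gas phase the propyl member shows a reaction energy of 12.3 kcal/mol, the methoxycarbonyloxy member one of 10.8 kcal/mol: a difference of 1.5 kcal/mol, and the methoxycarbonyloxy member lies lower.

Taken in a conductor-like polarizable continuum model of acetonitrile, the reaction energy is 14.4 kcal/mol in the propyl member's case and 11.0 kcal/mol in the methoxycarbonyloxy member's, so that the methoxycarbonyloxy member lies 3.4 kcal/mol lower.

Run the methoxycarbonyloxy member's reaction forwards and the propyl member's backwards, on paper: the energy of that exchange is the methoxycarbonyloxy member's reaction energy less the propyl member's.

The propyl member's reaction energy shifts by +2.1 kcal/mol between the gas phase and the conductor-like model of acetonitrile; the methoxycarbonyloxy member's shifts by +0.2 kcal/mol; that takes the difference from -1.5 kcal/mol to -3.4 kcal/mol: a change of 1.9 kcal/mol.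

The count for this class covers 320 pairs built from 264 reactions: by size, reaction energies shift by 2.3 kcal/mol in the median and differences change by 0.4 kcal/mol; eight in ten differences change by no more than 0.9 kcal/mol; a lower member can be named in the gas phase in 192 pairs: in the conductor-like model of acetonitrile the same member is lower in 175, the other in none, and the call is too close in 17; this pair was itself counted.

Given a further pair from this class, no correction is applied: the difference in the gas phase is taken over in the conductor-like model of acetonitrile, and eight times out of ten that misses by 0.9 kcal/mol or less; of the 192 ranked pairs the ranking survives in 175; for a single reaction energy the median shift is 2.3 kcal/mol, two times the difference's 0.4 kcal/mol or more; the 0.9 kcal/mol reflects how the differences scatter, not how accurate the continuum model is.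

In this pair the difference changes by 1.9 kcal/mol, outside the rule's 0.9 kcal/mol; the methoxycarbonyloxy member stays the lower member, in the gas phase and in the conductor-like model of acetonitrile.

How often such an estimate holds was counted on some computed cases of the class; for further cases it may hold less often.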